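What changes in this molecule when its hydrogen shifts, and how much does its barrier depend on the calculation?

Look at the drawing first: `CCO[C:4]([N-:10][N+:2]#[C:8]C)=[C:9](C)[CH3:1]>>CCO/[C:4](=[N:10]/[N:2]=[CH:8]/C)[C:9](C)=[CH2:1]`. The reacting atoms are C1 and C8. C8 bears a methyl group and is triply bonded to N2, which carries the formal positive charge. N2 is joined to N10, which carries the formal negative charge. N10 sits on C4, and C4 bears the ethoxy group and a double bond to C9. C9 bears a methyl group of its own and C1, the methyl group that gives up H1.

The step drawn here, read from left to right, is a [1,6] shift of hydrogen from a methyl group, cis to the dipole on the far carbon of the vinyl group, to the nitrile carbon of an N-vinyl nitrile imine, giving an azine.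

This shift is one of two rival steps of this nitrile imine, and this calculation does not show it to beat the other, ring closure to a 4H-pyrazole; with an alkoxy group on its inner carbon the product has an azine's skeleton, but strictly it is a hydrazonate ester.

Now take the changes one by one. H1-C1 breaks and H1-C8 forms. C1-C9 rises to a double bond, and C9-C4 drops to a single bond. C4-N10 rises to a double bond, and N2-C8 drops from a triple to a double bond. The product carries no formal charge: C8 now bears the former H1 beside its methyl group, and C1 is a methylene end.

Gas phase, electronic energies, barriers from the reactant at its lowest located minimum; the geometries come from B3LYP-D3(BJ)/def2-SVP.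

From B3LYP-D3(BJ)/def2-SVP to B3LYP-D3(BJ)/def2-TZVP this step's barrier goes from 20.7 kcal/mol to 22.0 kcal/mol: by +1.3 kcal/mol.

That move has a median of +0.5 kcal/mol in its class (99 steps computed alike) and runs from +0.3 kcal/mol to +1.0 kcal/mol in eight of ten: this step lies over the upper end of that span.

In the median the class hardly moves, by +0.5 kcal/mol: what matters is the allowance; take the barrier at B3LYP-D3(BJ)/def2-SVP of a next step computed alike and add the median of its class; the barrier at B3LYP-D3(BJ)/def2-TZVP should lie within 0.5 kcal/mol of that: the sum lay that near in eight of ten or more of the steps counted.

By themselves this step's two barriers differ by 1.3 kcal/mol; once the median is added the distance is 0.8 kcal/mol (the sum: 21.2 kcal/mol): outside the allowance.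

This step does not belong to the 99 steps counted.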